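`C[Si](C)(C)C[C@H:6]1[CH2:2][CH2:3][C:9]1=O`

The carbon C6 of `C[Si](C)(C)C[C@H:6]1[CH2:2][CH2:3][C:9]1=O` carries a trimethylsilylmethyl group and one hydrogen, and it is bonded to the carbonyl carbon C9. C2 and C3 are methylene carbons, with C2 joined to C6 and C3 joined to C9, and the C2-C3 bond closes a four-membered ring. The step as drawn is `C[Si](C)(C)C[C@H:6]1[CH2:2][CH2:3][C:9]1=O>>C[Si](C)(C)C[CH:6]=[CH2:2].O=[C:9]=[CH2:3]`. As drawn, from left to right, this step is a [2+2] cycloreversion of a cyclobutanone to a ketene and an alkene. Two ring bonds break: C3-C2, between the two methylene carbons, and C6-C9, between the substituted carbon and the carbonyl carbon. Each of the two molecules that leave takes two of the ring carbons. C2-C6 rises to a double bond in the alkene `[CH2:2]=[CH:6]C[Si](C)(C)C`, where C6 bears the trimethylsilylmethyl group and C2 is a terminal methylene. C3-C9 rises to a double bond in the ketene `[CH2:3]=[C:9]=O`, where C9 now bears two double bonds, one to oxygen and one to C3, and C3 is a terminal methylene. Counted from the reactant at its lowest located minimum: electronic energies, gas phase, geometries from B3LYP-D3(BJ)/def2-SVP throughout. This step's barrier is 53.7 kcal/mol at B3LYP/def2-SVP and 52.8 kcal/mol at B3LYP-D3(BJ)/def2-SVP: it moves by -0.9 kcal/mol. Over 53 steps of the class, computed alike, that change has a median of -0.7 kcal/mol; its middle eight tenths run from -1.2 kcal/mol to -0.3 kcal/mol: this step lies inside that span. Take the barrier at B3LYP/def2-SVP of a next step computed alike and add the median of its class; the barrier at B3LYP-D3(BJ)/def2-SVP should lie within 0.5 kcal/mol of that: eight of ten or more of the steps counted came within the allowance. With no median added, this step's two barriers, 53.7 kcal/mol and 52.8 kcal/mol, are 0.9 kcal/mol apart; after the median is added the sum, 53.0 kcal/mol, stands 0.2 kcal/mol away, within the allowance. This step is itself among the 53 steps counted.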